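How high is the barrier of this step, and how long are the new bonds at its transition state?

Let us begin with the drawn structures: `C([CH:7]=[CH2:3])(=O)Nc1c(N2CCN(C)CC2)cc2ncnc(c2c1)Nc1c(F)cc(Cl)c(c1)Cl.c1c(ccc(c1)[C:2]#[N+:1][O-:5])F>>c12c(ncnc2Nc2c(cc(Cl)c(Cl)c2)F)cc(N2CCN(CC2)C)c(NC([C@H:7]2[O:5][N:1]=[C:2](c3ccc(cc3)F)[CH2:3]2)=O)c1`. On the left, the substrate ends in a terminal alkene, with C7 bonded to the amide carbonyl and C3 as the terminal methylene. In the other reactant, C2 carries the fluorophenyl ring and is triple-bonded to N1, and N1 carries O5. On the right, C3-C2 is a new bond and C7-O5 is a new bond, while C3-C7 drops to a single bond and C2-N1 drops to a double bond. The product holds a new five-membered ring with one oxygen and one nitrogen in it.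

In kind, the step is a cycloaddition of a nitrile oxide to a terminal alkene.

Now imagine meeting this step with no calculation at hand. The forecaster had the structures, the bonds that change, the method and the questions, and no number. The forecaster judged C2 to be the more strongly bonding end of the nitrile oxide. The forecaster reasoned that the terminal methylene at C3 would bond readily. It argued that O5 would have a harder approach to C7, the carbon with the amide group. It guessed a length for each of the two new bonds at the transition state.

The forecaster reasoned from the parent pair of nitrile oxide and ethylene to reach the barrier. It thought that aryl conjugation in the dipole would cost a little, because the dipole would have to bend at C2 and N1. It expected the acceptor on the alkene to help by narrowing the frontier gap. It thought that dispersion between the fluorophenyl ring and the large amide partner should stabilise the transition state in the gas phase. It concluded that the net result would be a positive barrier.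

Now to the calculation. Behind the structures and energies stands OrbMol v2 (a neural network potential). The potential approximates ωB97M-V/def2-TZVPD. Geometries and energies both include a correction from a small network taught on related steps at the potential's target DFT level. Keep one thing in mind for what comes next: the measure is gas-phase electronic energy, from the isolated molecules.

Your first question has a direct answer: the step carries a 13.4 kcal/mol barrier. The blind guess of 10.0 kcal/mol for the barrier lies 3.4 kcal/mol under the calculated value. For the overall change, the calculation shows an energy of reaction of -50.2 kcal/mol between the isolated, relaxed molecules of both sides. A single starting conformer stands behind the barrier.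

What do the bonds look like at the transition state? GFN2-xTB provided the Wiberg bond orders and the charges. The alkene bond of the substrate shows a C3-C7 bond order of 1.65 at the transition state. The nitrile oxide shows a C2-N1 bond order of 2.05 and an N1-O5 bond order of 1.38. The new bonds stand at a C3-C2 bond order of 0.29 and a C7-O5 bond order of 0.18.

Now the lengths, with the carbon-carbon bond taken up here. The product has a C3-C2 length of 1.51 Å at the product end of the path, and the computed saddle point has C3-C2 measuring 2.13 Å at the saddle point. The guess of 2.22 Å for C3-C2 is 0.09 Å longer than the calculated value.

The carbon-oxygen bond comes next. The product has C7-O5 at 1.44 Å in the path's last minimum, and the optimised saddle point has C7-O5 at 2.30 Å at the transition state. The guess of 2.38 Å for C7-O5 is 0.08 Å longer than the calculated value.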